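`COC(=O)[C:2]1=[CH:8][CH:3]=[CH:9][CH2:6][S:1]1>>COC(=O)[C:2](/[CH:8]=[CH:3]\[CH:9]=[CH2:6])=[S:1]`

`N#CC[C:2]1=[CH:8][CH:3]=[CH:9][CH2:6][S:1]1>>N#CC[C:2](/[CH:8]=[CH:3]\[CH:9]=[CH2:6])=[S:1]`

Taken from left to right as drawn, the one reaction is a six-electron ring opening of a 2H-thiopyran, in which the bond from sulfur to the saturated ring carbon breaks, to an open-chain thiocarbonyl compound with a cis middle double bond and so is the other.

One group on C2 is the single change between the two reactions: the methoxycarbonyl member carries the ester group there, and the cyanomethyl member carries a methylene with a cyano group on it. Each left-hand side is a six-membered ring of one sulfur and five carbons. In that ring C6 is the saturated carbon, bonded to S1 and C9. Each right-hand side is an open chain, with sulfur double-bonded to C2 at one end and C6 as the methylene end at the other. For both members the bond changes are the same. S1-C6 breaks. S1-C2, C3-C8 and C6-C9 each rise to a double bond, while C8-C2 and C9-C3 each drop to a single bond. The changed group stands directly on C2, an atom whose bonds change, on both sides of each reaction. On the left, C2 is the ring carbon next to S1; on the right, it is the thiocarbonyl carbon. The atom joined to C2 is the carbonyl carbon of the ester group in the methoxycarbonyl member and the methylene carbon in the cyanomethyl member.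

Lower means more negative or less positive, and a lower member is named only where the two differ by more than 1.0 kcal/mol; neither kind of energy has structures of its own: structures and harmonic frequencies are those of B3LYP-D3(BJ)/def2-SVP; for both members the reaction energy is taken between the reactant and the product, each at its lowest located minimum, right-hand side less left-hand side; the level B3LYP-D3(BJ)/def2-SVP and the gas phase are common to the four reaction energies; each free energy is that of ideal gases at 1 atm and 298.15 K. For the reaction energy in electronic energy the calculation returns 19.2 kcal/mol for the methoxycarbonyl member and 16.9 kcal/mol for the cyanomethyl member; the difference comes to 2.3 kcal/mol, and the lower value belongs to the cyanomethyl member. The reaction energies in free energy are 16.5 kcal/mol (the methoxycarbonyl member) and 14.8 kcal/mol (the cyanomethyl member): a difference of 1.7 kcal/mol, and the cyanomethyl member lies lower. The difference, the cyanomethyl member's reaction energy less the methoxycarbonyl member's, is itself a reaction energy: that of a formal exchange, the cyanomethyl member's reaction run forwards and the methoxycarbonyl member's run backwards. From electronic energy to free energy, -2.7 kcal/mol is the shift of the methoxycarbonyl member's reaction energy and -2.1 kcal/mol that of the cyanomethyl member's; the difference between the two changes by 0.6 kcal/mol, from -2.3 kcal/mol to -1.7 kcal/mol. From 205 reactions of this class 222 pairs were formed and counted: the median sizes are 2.8 kcal/mol for the shift of a reaction energy and 0.3 kcal/mol for the change of a difference; in eight pairs out of ten the change stays at 0.6 kcal/mol or less; 181 pairs can be ranked in electronic energy, and in free energy the ranking is unchanged in 171, reversed in none and lost, as too close, in 10; this pair is part of that count. For one more pair from the class, take the difference as it stands in electronic energy and use that value in free energy: eight pairs out of ten stay within 0.6 kcal/mol; the lower member stays the lower in 171 of 181 pairs that can be ranked; the 0.3 kcal/mol of a difference compares with 2.8 kcal/mol for a reaction energy on its own: at least double; the accuracy of the harmonic treatment is not what these counts test. For this pair the rule is off by 0.6 kcal/mol, a miss within the 0.6 kcal/mol that covers eight pairs in ten; the ranking is the same both times: the cyanomethyl member lies lower in electronic energy and in free energy.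

How often such an estimate holds was counted on some computed cases of the class; for further cases it may hold less often.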